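`CC(C)(C)[C:2]1=[CH:7][C@@H:11]2[O:5][C:10](=O)[C@@:8]1(Cl)[CH:9]=[CH:4]2>>O=[C:10]=[O:5].CC(C)(C)[c:2]1[c:8](Cl)[cH:9][cH:4][cH:11][cH:7]1`

`COc1ccc([C:2]2=[CH:7][C@H:11]3[O:5][C:10](=O)[C@:8]2(Cl)[CH:9]=[CH:4]3)cc1>>O=[C:10]=[O:5].COc1ccc(-[c:2]2[c:8](Cl)[cH:9][cH:4][cH:11][cH:7]2)cc1`

Taken from left to right as drawn, the one reaction is a retro-Diels-Alder loss of carbon dioxide from the bicyclic adduct of a 2-pyrone and an alkyne and so is the other.

Both the tert-butyl member and the 4-methoxyphenyl member have one molecule on the left-hand side and two on the right-hand side, and their bonds change between the same labelled atoms. On the left-hand side stands a bicyclic molecule: the bridgehead atoms C8, which bears the chlorine, and C11 are joined by three bridges of two atoms each, namely C2 and C7, C9 and C4, C10 and O5. On the right-hand side stand carbon dioxide, which holds C10 and O5, and a chlorinated benzene ring of C2, C8, C9, C4, C11 and C7. Two bonds are gone: C8-C10 and C11-O5. No pair of atoms unbonded on the left-hand side is bonded on the right-hand side. O5-C10 rises to a double bond. C8-C9, C8-C2, C4-C11 and C11-C7 gain double-bond character, while C9-C4 and C2-C7, drawn double on the left-hand side, become bonds of the benzene ring. The one changed group stands on C2 on both sides: tert-butyl in the tert-butyl member, and in the 4-methoxyphenyl member a 4-methoxyphenyl group bonded through a ring carbon. C2 is itself an atom with changing ring bonds, C8-C2 and C2-C7, and it stands next to C8, one end of the broken C8-C10 bond; C7 stands between C2 and C11.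

A difference of 1.0 kcal/mol or less is too close to call; above that, the lower reaction energy is the more negative or less positive one; the four reaction energies are computed at B3LYP-D3(BJ)/def2-SVP for the gas phase; the structures of reactants and products were optimised once, at B3LYP-D3(BJ)/def2-SVP, and their harmonic frequencies come from that level too; right-hand side less left-hand side, taken between the separate, relaxed molecules of the two sides: that is either member's reaction energy; zero-point correction means adding, for each molecule, the energy that its harmonic vibrations keep at absolute zero.

The tert-butyl member's reaction energy in electronic energy amounts to -49.1 kcal/mol, the 4-methoxyphenyl member's to -51.1 kcal/mol: a difference of 2.0 kcal/mol, and the 4-methoxyphenyl member lies lower.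

In the zero-point-corrected energy the reaction energy of the tert-butyl member is -50.7 kcal/mol and that of the 4-methoxyphenyl member -52.7 kcal/mol; the two differ by 2.0 kcal/mol, with the 4-methoxyphenyl member the lower.

On paper, the 4-methoxyphenyl member's reaction forwards and the tert-butyl member's backwards add up to an exchange, whose energy is the 4-methoxyphenyl member's reaction energy less the tert-butyl member's.

From electronic energy to the zero-point-corrected energy, -1.6 kcal/mol is the shift of the tert-butyl member's reaction energy and -1.6 kcal/mol that of the 4-methoxyphenyl member's; the difference is -2.0 kcal/mol both times: unchanged to the tenth.

In this class, where 326 pairs of 245 reactions are counted, a reaction energy shifts by 1.8 kcal/mol in the median, a difference by 0.1 kcal/mol (sizes only); eight in ten differences change by 0.2 kcal/mol at most; 247 pairs can be ranked in electronic energy, and in the zero-point-corrected energy the ranking is unchanged in 240, reversed in none and lost, as too close, in 7; this pair was itself counted.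

For one more pair from the class, take the difference in the zero-point-corrected energy to be its value in electronic energy: within 0.2 kcal/mol of that value eight times out of ten; the lower member stays the lower in 240 of 247 pairs that can be ranked; single reaction energies are shifted at least twice as much, 1.8 kcal/mol against 0.1 kcal/mol in the median; the counts compare one setting with the other and give no verdict on the harmonic treatment.

The rule holds exactly here: the difference is the same to the tenth at both settings; the ranking is the same both times: the 4-methoxyphenyl member lies lower in electronic energy and in the zero-point-corrected energy.

How often such an estimate holds was counted on some computed cases of the class; for further cases it may hold less often.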